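Which bonds have to be broken here, and which made? You find them in the reaction as drawn: `O=[S@@:6]1[CH2:5][C:9](c2ccoc2)=[CH:4][CH2:2][O:8]1>>O=[S:6]=[O:8].c1cc([C:9](=[CH2:5])[CH:4]=[CH2:2])co1`. The step drawn here, read from left to right, is a retro-hetero-Diels-Alder loss of sulfur dioxide from a sultine to a diene. Start with the left side, the sultine. You have a ring of six atoms, running S6, C5, C9, C4, C2, O8 and back to S6. S6 also carries an oxygen through a double bond, and that oxygen has no label. C5 and C2 are methylene carbons, C4 bears one hydrogen, and C9 bears a furan ring, attached at a ring carbon one atom away from the ring oxygen. C9 and C4 share the double bond of the ring. What stands on the right? Two molecules: sulfur dioxide, made of S6, O8 and the unlabelled oxygen, and the diene, a chain C5, C9, C4, C2 with the furan ring on C9. Which bonds are gone? C5-S6 breaks and C2-O8 breaks. Which are new? You find no pair of atoms bonded on the right that was apart on the left. On the product side, O8-S6 rises to a double bond, C5-C9 rises to a double bond, C4-C2 rises to a double bond, and C9-C4 drops to a single bond. By reaction energy is meant the difference between the separate, relaxed molecules of the two sides; electronic energies in the gas phase are used throughout; the geometries come from B3LYP-D3(BJ)/def2-SVP and stay the same at both levels. At M06-2X/def2-TZVP this step's reaction energy is 13.4 kcal/mol; at ωB97M-V/def2-TZVP it is 10.6 kcal/mol, a shift of -2.8 kcal/mol. Within the class, over 326 counted steps, the median shift is -2.0 kcal/mol, with eight of ten between -2.5 kcal/mol and -1.1 kcal/mol; among those counted, this step lies under that span. On a further step of the class, its reaction energy at M06-2X/def2-TZVP less 2.0 kcal/mol stands for the one at ωB97M-V/def2-TZVP, give or take 0.9 kcal/mol (how far the span above reaches from its median); such a margin covers the move from one level to the other and says nothing of the error left at the second. This step by the rule: 13.4 kcal/mol less 2.0 kcal/mol comes to 11.4 kcal/mol, against 10.6 kcal/mol at ωB97M-V/def2-TZVP; 0.8 kcal/mol apart, inside the margin; a step beyond the span's end nearer the median can still lie inside the margin, which is the span's longer side.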